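We begin with what the forecaster could see and what it could not: the drawn structures and the bonds that change on one side, and on the other side no number of the calculation at all. Let us put the same drawing on the board: `Cl[C:8]#[N+:4][N-:5]c1ccccc1.Cl[C:9]#[CH:6]>>Cl[c:8]1[n:4][n:5](-c2ccccc2)[c:9](Cl)[cH:6]1`. As drawn, from left to right, this step is a 1,3-dipolar cycloaddition of a nitrile imine to an alkyne. Partner A is `Cl[C:8]#[N+:4][N-:5]c1ccccc1`, which bears N4, N5 and C8, and partner B is `[CH:6]#[C:9]Cl`, which bears C6 and C9.

Take a moment over the labels. C8 carries a chlorine and N5 carries the phenyl ring. On the alkyne, C9 carries the other chlorine and C6 carries a hydrogen. Two bonds form, C8-C6 and N5-C9, and a five-membered ring closes.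

Now the reasoning from these structures. The forecaster reasoned that C8 would be the more nucleophilic end of the dipole. It reasoned that the phenyl ring would share the charge on N5 and would make that end the softer one. It also reasoned that the chlorine would polarise the triple bond and would leave C6 as the more electrophilic alkyne carbon. The forecaster expected C8-C6 to be the shorter contact at the transition state. N5-C9 should be noticeably longer. The forecaster thought that a linear dipole and a two-atom alkyne should distort easily. It reasoned that the energy released on forming the ring should place the transition state before the midpoint of bond formation. The forecaster concluded that this transition state would be early, with both forming bonds still long. It inferred a figure for the barrier from the same arguments.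

Now we turn to the calculation. The level is ωB97M-V/def2-TZVP//B3LYP-D3(BJ)/def2-SVP in the gas phase, the energies are given in electronic energy and a barrier is counted from the separated molecules, unless something else is named. How high is the climb? The barrier in electronic energy above the separated molecules in the gas phase, always with the saddle point and the minima on both sides as optimised at B3LYP-D3(BJ)/def2-SVP, comes to 5.0 kcal/mol at M06-2X/6-311+G(d,p), 4.3 kcal/mol at M06-2X/6-31G(d) and 5.8 kcal/mol at ωB97M-V/def2-TZVP. The blind forecast of 11.0 kcal/mol for the barrier in electronic energy above the separated molecules at ωB97M-V/def2-TZVP//B3LYP-D3(BJ)/def2-SVP in the gas phase proved 5.2 kcal/mol too high.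

Next we split that climb between the partners. The electronic distortion energy of partner A at B3LYP-D3(BJ)/def2-SVP in the gas phase, 6.4 kcal/mol, is larger than that of partner B, 4.3 kcal/mol. Between the two distorted partners the calculation places an electronic interaction energy of -9.2 kcal/mol between the two distorted partners at the transition state at B3LYP-D3(BJ)/def2-SVP in the gas phase. The whole step, from one side of the arrow to the other, comes with a reaction energy that comes to -119.9 kcal/mol between the separate, relaxed molecules of the two sides, in electronic energy at ωB97M-V/def2-TZVP//B3LYP-D3(BJ)/def2-SVP in the gas phase.

Let us look at the saddle point itself. The optimised structure has a single imaginary frequency of 276i cm-1. At the carbon end we have C8-C6 at 2.37 Å at the transition state. The forecast of 2.15 Å for C8-C6 proved 0.22 Å too short. The nitrogen end of the same structure has N5-C9 at 2.59 Å. The forecast of 2.45 Å for N5-C9 proved 0.14 Å too short, which counts as a hit. For scale, the finished ring has C8-C6 at 1.42 Å at the product end of the path and N5-C9 at 1.37 Å.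

Lengths alone leave us short of a measure of progress, so we add electronic structure. By bond order is meant the Wiberg bond order in the IAO basis, by charge the IAO charge, at B3LYP-D3(BJ)/def2-SVP. The two new contacts have a C8-C6 bond order of 0.19 at the transition state and an N5-C9 bond order of 0.12. Inside the partners we find an N4-N5 bond order of 1.45, a C8-N4 bond order of 2.00 and a C6-C9 bond order of 2.63. Along the path the bonds change in one stage. The structure has a synchronicity of 0.81 at the transition state, and at the transition state, C8-C6 and N5-C9 are about equally far along. How far along is that? C8-C6 has made 14% of its change in bond order at the transition state, and N5-C9 has made 10% of its change in bond order. On average the two forming bonds stand at 12% of their change in bond order. The blind forecast that the transition state would be early holds: this is an early transition state.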